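Look first at what sits on the reacting atoms. In `CC[C:6](=[N+:3]=[N-:2])C(=O)OC` the carbon C6 carries an ethyl group and a methyl ester, and it is tied to the nitrogen pair N3 and N2. In `[CH:1]#[C:4]Cl` the carbon C4 carries a chlorine and C1 carries a hydrogen, so the two ends of the triple bond are plainly different.

Drawn with labels, the step is `CC[C:6](C(=O)OC)=[N+:3]=[N-:2].Cl[C:4]#[CH:1]>>CC[C@:6]1(C(=O)OC)[N:3]=[N:2][C:4](Cl)=[CH:1]1`. The step drawn here, read from left to right, is a 1,3-dipolar cycloaddition of a diazo compound to an alkyne. Two bonds form: C6-C1 and N2-C4. That closes a ring of five atoms, C6, N3, N2, C4 and C1, with the ethyl group and the ester both left on C6 and the chlorine on C4 next to N2. C6-N3 drops to a single bond, and C1-C4 is drawn as a double bond on the right.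

The forecaster reasoned that the ester on C6 would steady the diazo compound and make the climb harder. It expected the ethyl and ester groups on C6 to add a further cost. The forecaster thought that the polarised alkyne should be relatively reactive, and that this would take a bit off the barrier. The forecaster reasoned that turning the triple bond and the diazo unit into a ring with an azo unit and an alkene should be exothermic. It reasoned that the cost of closing the ring and the lost ester conjugation at C6 should temper that gain.

How high is the climb? What follows is electronic energy at ωB97M-V/def2-TZVP on geometries from B3LYP-D3(BJ)/def2-SVP in the gas phase, with each barrier counted from the separated molecules, wherever nothing else is named. For this saddle point the calculation gives a 17.0 kcal/mol barrier at ωB97M-V/def2-TZVP//B3LYP-D3(BJ)/def2-SVP in the gas phase, in electronic energy, above the separated molecules. The blind forecast of 20.0 kcal/mol for the barrier in electronic energy above the separated molecules at ωB97M-V/def2-TZVP//B3LYP-D3(BJ)/def2-SVP in the gas phase was 3.0 kcal/mol too high. The transition state on this path is s-trans: the carbonyl group on C6 has its oxygen on the side of its bond to C6 away from the double bond C6-N3.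

Next comes the question of the zero. A second starting point is the complex that the two partners form. Here the climb comes out as a 21.5 kcal/mol barrier at ωB97M-V/def2-TZVP//B3LYP-D3(BJ)/def2-SVP in the gas phase, in electronic energy, above the complex of the two partners. How far apart do the two zeros lie? Counted from the complex of the two partners the barrier in electronic energy at B3LYP-D3(BJ)/def2-SVP in the gas phase is 6.3 kcal/mol higher than counted from the separated molecules. One caution: in a basis of this size each partner borrows the other's basis functions once the two are close, which lowers the complex and the transition state by a few kcal/mol against the separated molecules (basis-set superposition).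

Now the same geometries at other levels, each one a fresh look at the same saddle point.

With the saddle point and the minima on both sides kept as optimised at B3LYP-D3(BJ)/def2-SVP, the barrier in electronic energy above the separated molecules in the gas phase comes to 13.9 kcal/mol at B3LYP-D3(BJ)/def2-SVP, 16.3 kcal/mol at B3LYP-D3(BJ)/def2-TZVP, 13.2 kcal/mol at PBE0-D3(BJ)/def2-SVP, 15.2 kcal/mol at PBE0-D3(BJ)/def2-TZVP and 17.0 kcal/mol at ωB97M-V/def2-TZVP. Each of the other settings can also be read as a shift. With B3LYP-D3(BJ)/def2-SVP as the reference, B3LYP-D3(BJ)/def2-TZVP//B3LYP-D3(BJ)/def2-SVP gives a barrier, counted from the separated molecules, that is 2.4 kcal/mol higher, in electronic energy in the gas phase. Next, with B3LYP-D3(BJ)/def2-SVP as the reference, PBE0-D3(BJ)/def2-TZVP//B3LYP-D3(BJ)/def2-SVP gives a barrier, counted from the separated molecules, that is 1.3 kcal/mol higher, in electronic energy in the gas phase. Finally, with B3LYP-D3(BJ)/def2-SVP as the reference, PBE0-D3(BJ)/def2-SVP//B3LYP-D3(BJ)/def2-SVP moves the barrier, counted from the separated molecules, by no more than 0.7 kcal/mol, in electronic energy in the gas phase: the two values count as about the same.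

Last comes where the step leads, the ring itself. The step ends with a -53.9 kcal/mol reaction energy at ωB97M-V/def2-TZVP//B3LYP-D3(BJ)/def2-SVP in the gas phase, in electronic energy, between the separate, relaxed molecules of the two sides. The blind forecast of -40.0 kcal/mol for the reaction energy in electronic energy between the separate, relaxed molecules of the two sides at ωB97M-V/def2-TZVP//B3LYP-D3(BJ)/def2-SVP in the gas phase was 13.9 kcal/mol too high. The path itself has a -49.4 kcal/mol reaction energy at ωB97M-V/def2-TZVP//B3LYP-D3(BJ)/def2-SVP in the gas phase, in electronic energy, between the minima at the two ends of the path. The same two minima give a -43.8 kcal/mol reaction energy at B3LYP-D3(BJ)/def2-SVP in the gas phase, in electronic energy, between the minima at the two ends of the path.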